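Both sides of this step keep the same thiophene with its phenyl group, and the same ring and the same chelate stay on the metal throughout. What changes is confined to one corner of each partner, and that is the corner I want you to look at.

Here is the step, a phenylthiophene aldehyde meeting a ruthenium hydride that also carries an amine hydrogen: `c1ccc(-c2sccc2[CH:1]=[O:6])cc1.[RuH:5]<-1<-2<-3<-4<-5<-6([N](CC[NH2:4]6)S(C)(=O)=O)<-[cH]6[c]5(C)[cH]1[c]4(C)[cH]2[c]36C>>c1ccc(-c2sccc2[CH2:1][OH:6])cc1.[Ru:5]<-1<-2<-3<-4<-56([N](CC[NH:4]6)S(=O)(C)=O)<-[cH]6[c]5([cH]1[c]2(C)[cH]4[c]36C)C`

What happens here is a transfer of two hydrogens, one from ruthenium and one from nitrogen, to a carbonyl group.

Start with the organic partner. The aldehyde group C1-O6 hangs on the thiophene, at the carbon next to the one that bears the phenyl group, and the sulfur of the ring sits on that phenyl-bearing carbon.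

The origin of structures and energies is a neural network potential, OrbMol v2.

Now the metal partner. The hydrogen H5 sits on Ru5, and H4 sits on N4. N4 and the nitrogen with the sulfonyl group hold the metal in a five-membered ring. In the starting complex Ru5 holds mesitylene and a mesylated ethylenediamine. In the drawing C1-H5 and O6-H4 form, and Ru5-H5 and N4-H4 break.

The drawing leaves a few things open. Do the partners stay together at the ends, or drift apart? How do they sit against each other on the way up? Do the hydride and the proton travel in one motion, or does one wait for the other? And what does the crossing cost?

At the start and at the end the two drawn molecules make up one complex. In the arrangement computed, the aromatic ring on C1 faces the ring ligand of Ru5. No bond lengths are given for the start and the end, as too few were checked.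

Now take the moving hydrogens in turn, H5 first. C1-H5 comes to 1.20 Å at the top of the barrier, and Ru5-H5 comes to 1.96 Å at the top of the barrier. Then H4. O6-H4 is 1.35 Å at the top of the barrier, and N4-H4 is 1.16 Å at the top of the barrier. At the transition state the hydride lies nearer to carbon than to the metal but still bridges both, and the proton is on the move. Around these two hydrogens, look at the frame they leave and reach. O6-C1 reads 1.33 Å at the top of the barrier, and at the top of the barrier Ru5-N4 measures 2.09 Å. Then check the line each hydrogen travels along. The angle Ru5-H5-C1 measures 150° at the top of the barrier, and at the top of the barrier the angle N4-H4-O6 comes to 167°.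

OrbMol v2 was fitted to ωB97M-V/def2-TZVPD, and a small network taught at that level on similar steps corrected its electronic energies. A stop on the way, at an ion pair in which only the hydride has moved, is not ruled out by this method, and it would mean a second saddle point. Barriers are counted from the starting minimum, as gas-phase electronic energy. The step climbs over a barrier of 13.5 kcal/mol. The barrier starts from one conformer and arrangement of the partners, and a lower one is not ruled out. The second minimum sits 1.5 kcal/mol above the first, which leaves 12.0 kcal/mol for the reverse step. Zero-point energy is missing from the electronic energies, and a hydrogen moves in this step. The other steps of the cycle were not calculated.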